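Start with what the forecaster could see, and what it could not. It had the two drawn molecules, the product, the list of bonds that change, and the question. It had no number from any calculation. You can read the same things off the drawing: partner A is `[N-:9]=[N+:2]=[O:1]`, which bears O1, N2 and N9, and partner B is `COC(=O)C1=CC(=O)[CH:4]=[CH:6]C1=O`, which bears C4 and C6. The whole step is `[N-:9]=[N+:2]=[O:1].COC(=O)C1=CC(=O)[CH:4]=[CH:6]C1=O>>COC(=O)C1=CC(=O)[C@@H:4]2[N:9]=[N:2][O:1][C@@H:6]2C1=O`. Two bonds form, O1-C6 and N9-C4, and with them a new five-membered ring is fused onto the six-membered ring that carries two carbonyl groups and an ester group.

How did the reasoning go from there? The forecaster reasoned that the terminal nitrogen, with its formal negative charge, would be the nucleophilic end of the three-atom molecule, a premise that is probably mistaken, since in nitrous oxide that end is usually taken to be the oxygen. On that premise, the oxygen end was expected to be the poorer partner. The forecaster judged the alkene to be strongly electron poor, so it expected the nitrogen to attack carbon while closure at oxygen would trail. The nitrogen-carbon contact should therefore be the tighter one, and the oxygen-carbon contact was expected to stay clearly longer. On the barrier, the forecaster argued that the linear molecule would resist bending and that the alkene would give up its conjugation. It expected the cost of bringing two molecules together to come on top of that. The forecaster thought the reaction would be only slightly favourable, so the transition state should sit midway along the path.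

Now to the optimised saddle point, where the reacting atoms form a ring of five. Take the oxygen end to begin with: the structure has O1-C6 measuring 1.99 Å at the transition state. The forecast of 2.35 Å for O1-C6 came out 0.36 Å too long. What about the nitrogen end? There you find N9-C4 measuring 1.95 Å. On this distance, the forecast of 2.05 Å for N9-C4 came out 0.10 Å too long, which counts as a hit.

Lengths are one measure; bond orders are another, and you need a convention for them: by bond order is meant the Wiberg bond order in the IAO basis, by charge the IAO charge, at B3LYP-D3(BJ)/def2-SVP. With that in hand, O1-C6 has made 42% of its change in bond order at the transition state, and N9-C4 has made 50% of its change in bond order. The calculation also reports that on average the two forming bonds stand at 46% of their change in bond order. Where on the path does that place the saddle point? The blind forecast that the transition state would be central holds: the transition state is central.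

Next, what it costs to get there. A word on bookkeeping before any energy: unless something else is named, an energy here is a free energy (low modes after Grimme, 1 M) at ωB97M-V/def2-TZVP on geometries from B3LYP-D3(BJ)/def2-SVP in the gas phase, and a barrier is counted from the separated molecules. You can split the electronic part of the climb between the two molecules and their mutual contact: the 37.5 kcal/mol of electronic energy to distort partner A, the 9.8 kcal/mol of electronic energy to distort partner B and the electronic interaction energy of -21.6 kcal/mol between them add up to the barrier of 25.7 kcal/mol in electronic energy above the separated molecules at B3LYP-D3(BJ)/def2-SVP in the gas phase. If you ask which molecule pays for its change of shape, the electronic distortion energy of partner B at B3LYP-D3(BJ)/def2-SVP in the gas phase, 9.8 kcal/mol, is smaller than that of partner A, 37.5 kcal/mol.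

How high, then, is the barrier in free energy? Computed on that saddle point, the step has a barrier in free energy (low modes after Grimme, 1 M) above the separated molecules at ωB97M-V/def2-TZVP//B3LYP-D3(BJ)/def2-SVP in the gas phase that comes to 39.6 kcal/mol. Set beside that value, the blind forecast of 33.0 kcal/mol for the barrier in free energy (low modes after Grimme, 1 M) above the separated molecules at ωB97M-V/def2-TZVP//B3LYP-D3(BJ)/def2-SVP in the gas phase came out 6.6 kcal/mol too low.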